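`[cH:7]1[cH:10][n:3][n:2][cH:5][n:8]1.CC(=O)[C:9](C)=[CH2:4]>>CC(=O)[C@@:9]1(C)[C@@H:10]2[CH:7]=[N:8][C@@H:5]([N:2]=[N:3]2)[CH2:4]1`

`[cH:7]1[cH:10][n:3][n:2][cH:5][n:8]1.CS[C:9](C)=[CH2:4]>>CS[C@:9]1(C)[C@H:10]2[CH:7]=[N:8][C@H:5]([N:2]=[N:3]2)[CH2:4]1`

One class holds both reactions shown: taken from left to right as drawn, either one is a Diels-Alder reaction of an azine with an alkene or allene.

Same in the acetyl member and the methylthio member: the azine on the left-hand side, a six-membered ring with three ring nitrogens. Read round the ring, its atoms are C7, C10, N3, N2, C5, N8. Beside it stands an alkene whose methylene end, C4, is double-bonded to C9, and C9 carries a methyl group plus one further group. The right-hand side of each member is one molecule, a bridged bicycle with C10 and C5 as bridgeheads, linked by three two-atom bridges: C7 with N8, N3 with N2, C9 with C4. New on the right in both members are two bonds, C10-C9 and C5-C4. No connection between two atoms is gone. C9-C4, C10-N3, N2-C5, C7-C10 and C5-N8 drop to single bonds, while N3-N2 and C7-N8 rise to double bonds. The changed group sits on C9: an acetyl group, attached through its carbonyl carbon, in the acetyl member, and a methylthio group, attached through sulfur, in the methylthio member. On both sides it stands directly on an atom whose bonds change: the alkene carbon C9 on the left, the ring carbon C9 on the right.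

Lower means more negative or less positive, and a lower member is named only where the two differ by more than 1.0 kcal/mol; either member's reaction energy is a difference between the separate, relaxed molecules of the two sides: right-hand side less left-hand side; neither the kind of energy nor the medium changes: each number is an electronic reaction energy in the gas phase; at neither level is a structure relaxed again: reactants and products stand as optimised at B3LYP-D3(BJ)/def2-SVP.

For the reaction energy at B3LYP-D3(BJ)/def2-SVP the calculation returns -11.9 kcal/mol for the acetyl member and -11.2 kcal/mol for the methylthio member; with a difference of 0.7 kcal/mol no lower member is named.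

At B3LYP-D3(BJ)/def2-TZVP, -6.1 kcal/mol is computed as the reaction energy of the acetyl member, -4.9 kcal/mol as that of the methylthio member: a difference of 1.2 kcal/mol, and the acetyl member lies lower.

The difference, the methylthio member's reaction energy less the acetyl member's, is itself a reaction energy: that of a formal exchange, the methylthio member's reaction run forwards and the acetyl member's run backwards.

From B3LYP-D3(BJ)/def2-SVP to B3LYP-D3(BJ)/def2-TZVP, +5.8 kcal/mol is the shift of the acetyl member's reaction energy and +6.3 kcal/mol that of the methylthio member's; with its sign, the difference is +0.7 kcal/mol before and +1.2 kcal/mol after the change, 0.5 kcal/mol apart.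

Within the class (319 counted pairs from 277 reactions), this change of level shifts a reaction energy by 5.9 kcal/mol and the difference within a pair by 0.6 kcal/mol, median sizes; in eight pairs out of ten the difference changes by at most 1.2 kcal/mol; ranking is possible at B3LYP-D3(BJ)/def2-SVP for 233 pairs: at B3LYP-D3(BJ)/def2-TZVP the ranking comes out the same in 206, opposite in none, too close to call in 27; the pairs counted for the class include this pair.

If a pair is a new one of this class, the difference at B3LYP-D3(BJ)/def2-TZVP can be put equal to the one at B3LYP-D3(BJ)/def2-SVP, a rule that is off by 1.2 kcal/mol or less eight times out of ten; the ranking is kept in 206 of 233 ranked pairs; one reaction energy alone shifts by 5.9 kcal/mol in the median, at least double the 0.6 kcal/mol of a difference; agreement between the two settings is counted; the accuracy of either level is a separate matter.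

This pair: a change of 0.5 kcal/mol in the difference, within the 1.2 kcal/mol that covers eight pairs in ten; no ranking can be given at B3LYP-D3(BJ)/def2-SVP; at B3LYP-D3(BJ)/def2-TZVP the acetyl member is the lower.

How often such an estimate holds was counted on some computed cases of the class; for further cases it may hold less often.

The reaction energies are better taken from ωB97M-V/def2-TZVP, which on the same geometries gives -16.2 kcal/mol for the acetyl member and -14.4 kcal/mol for the methylthio member.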